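I start with the drawing. `F[C:3]([CH:1]=[CH2:8])=[CH2:5].COC(=O)[C:7](Br)=[CH2:2]>>COC(=O)[C@@:7]1(Br)[CH2:8][CH:1]=[C:3](F)[CH2:5][CH2:2]1` is the bromo reaction. The diene `[CH2:8]=[CH:1][C:3](=[CH2:5])F` carries fluorine on C3, and both reactions share it. The bromo member pairs it with `[CH2:2]=[C:7](Br)C(=O)OC`, the fluoro member with `[CH2:2]=[C:7](F)C(=O)OC`. In each partner, C7 holds the ester group and the halogen, and C2 is the methylene end of its double bond. On the diene, the two methylene ends are C8 and C5. I count two bonds that form: C8-C7 and C5-C2. So a ring of six atoms closes. C1-C3 rises to a double bond. C8-C1, C3-C5 and C7-C2 each drop to a single bond.

Now the change. The varied group sits on C7 itself, bromine in one member and fluorine in the other. C7 is an atom that gains a bond. I put my questions down plainly. How high is each barrier? How far has each new bond come at the transition state? What charge sits on C7 and on C2?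

Energies come in here, and I fix their terms. For all of them, what follows is electronic energy at ωB97M-V/def2-TZVP on geometries from B3LYP-D3(BJ)/def2-SVP in the gas phase wherever nothing else is named, with each barrier counted from the separated molecules. Now the swap itself: going from the fluoro member to the bromo member lowers the barrier in electronic energy above the separated molecules at ωB97M-V/def2-TZVP//B3LYP-D3(BJ)/def2-SVP in the gas phase by 2.0 kcal/mol, from 20.1 kcal/mol to 18.1 kcal/mol.

Next I look at each transition state, and I fix the terms for that as well: the charges are IAO charges and the bond orders are of Wiberg's kind, in the IAO basis, at B3LYP-D3(BJ)/def2-SVP. Where on the path do they stand? The transition state is early in both members.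

The halogen stands on C7. The bond to ask about now is C8-C7, beside its partner C5-C2. Which of the two has come further? C5-C2 is further along than C8-C7 at the transition state of the fluoro member, and at the transition state of the bromo member, C8-C7 is less advanced than C5-C2. How evenly do the bonds change? The synchronicity at the transition state of the bromo member, 0.62, is smaller than that at the transition state of the fluoro member, 0.72. I set the forming bonds and the diene ends side by side once: the two members are about the same in the mean share of their change in bond order that the two forming bonds have made, the charge on C8 and the charge on C5, all at the transition state.

Now the atom that holds the halogen. The charge on C7 at the transition state of the bromo member, -0.15 e, is more negative than that at the transition state of the fluoro member, 0.21 e. Where does the step end? The reaction energy in electronic energy between the separate, relaxed molecules of the two sides at ωB97M-V/def2-TZVP//B3LYP-D3(BJ)/def2-SVP in the gas phase for the bromo member, -50.6 kcal/mol, is lower than that for the fluoro member, -49.2 kcal/mol. I take one more look at the barriers: the barrier in electronic energy above the separated molecules at B3LYP-D3(BJ)/def2-SVP in the gas phase for the fluoro member, 13.3 kcal/mol, is higher than that for the bromo member, 11.2 kcal/mol.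

I turn to the other end of the partner. C2 is the carbon that gains the bond to C5. The charge on C2 at the transition state of the bromo member, -0.23 e, is more positive than that at the transition state of the fluoro member, -0.28 e. Does the charge on C2 go along with the barrier in this pair?

In this pair the lower barrier in electronic energy above the separated molecules at ωB97M-V/def2-TZVP//B3LYP-D3(BJ)/def2-SVP in the gas phase goes with the less negative charge on C2 at the transition state.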